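`CC(=O)[N-:8][N+:5](C)=[CH2:1].C[C:2]#[CH:4]>>CC(=O)[N:8]1[N:5](C)[CH2:1][CH:4]=[C:2]1C`

`CC(=O)[N-:8][N+:5](C)=[CH2:1].CCO[C:2]#[CH:4]>>CCO[C:2]1=[CH:4][CH2:1][N:5](C)[N:8]1C(C)=O`

Read from left to right, both reactions drawn here are of one class: each is a 1,3-dipolar cycloaddition of an azomethine imine to an alkyne.

One thing differs between these two drawings: the alkyne carbon C2 carries a methyl group in the methyl member and an ethoxy group, attached through its oxygen, in the ethoxy member. The methyl member uses propyne, `[CH:4]#[C:2]C`, and the ethoxy member uses ethoxyethyne, `[CH:4]#[C:2]OCC`. Both alkynes are terminal, with a hydrogen on C4. The other partner comes from the same bottle in both cases: the azomethine imine `[CH2:1]=[N+:5](C)[N-:8]C(C)=O`. Its methylene carbon C1 is double-bonded to N5, which bears a methyl group and the formal plus charge. N5 is joined to N8, which bears an acetyl group and the formal minus charge.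

In both members, C1 bonds to C4 and N8 bonds to C2. Those two bonds form and no bond breaks outright. C1-N5 drops to a single bond, and C4-C2 goes from triple to double. The changed group sits directly on a reacting atom: C2 is the atom that takes the new bond to N8.

Each product is a neutral five-membered ring with two adjacent nitrogens and one carbon-carbon double bond. In that ring, C2 keeps its methyl or ethoxy group and stays double-bonded to C4.

The level and the medium stay the same throughout: B3LYP-D3(BJ)/def2-SVP, in the gas phase; a barrier means, for both members, the height above the separated molecules; the geometries come from B3LYP-D3(BJ)/def2-SVP for both kinds of energy, the harmonic frequencies from the same level; which barrier is the lower is said only for gaps over 1.0 kcal/mol; the free energies are for 298.15 K, each molecule taken as an ideal gas at 1 atm; the free energy, unlike the electronic energy, counts that two separate molecules give up free motion to reach one saddle point.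

The methyl member comes to a barrier of 8.8 kcal/mol in electronic energy, the ethoxy member to one of 5.0 kcal/mol; between the two lies a gap of 3.8 kcal/mol, the ethoxy member being the lower.

The barriers in free energy are 21.7 kcal/mol for the methyl member and 18.4 kcal/mol for the ethoxy member; the ethoxy member's is the lower by 3.3 kcal/mol.

The change from electronic energy to free energy moves the methyl member's barrier by +12.9 kcal/mol and the ethoxy member's by +13.4 kcal/mol; with its sign, as the ethoxy member's barrier less the methyl member's, the gap reads -3.8 kcal/mol and then -3.3 kcal/mol: a move of 0.5 kcal/mol.

Among 147 counted pairs that 168 reactions of the class form, a single barrier moves by a median of 13.7 kcal/mol, the gap of a pair by a median of 0.6 kcal/mol, signs left aside; eight of ten gaps stay within 1.0 kcal/mol; of the 103 pairs with a called gap in electronic energy the order is the same in free energy for 92, the other way round for none and too close to call for 11; this pair is one of those counted.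

Where a further pair of the class comes in, the gap in electronic energy carries over to free energy as it is, within 1.0 kcal/mol in eight cases of ten; against a gap's 0.6 kcal/mol, a barrier's own median move is 13.7 kcal/mol: twice as much or more; what is counted is what the change of the kind of energy does to a pair's gap, not the error of the harmonic treatment.

For this pair the gap's move is 0.5 kcal/mol: within the 1.0 kcal/mol that covers eight cases of ten; the pair's order holds: the ethoxy member has the lower barrier in electronic energy and in free energy.

How often such an estimate holds was counted on some computed cases of the class; for further cases it may hold less often.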